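Which bonds have to be made and broken in `[N-:3]=[N+:8]=[O:2].C/[CH:6]=[CH:9]/CO>>C[C@H:6]1[O:2][N:8]=[N:3][C@@H:9]1CO`, and what barrier does this step have? The step drawn here, read from left to right, is a 1,3-dipolar cycloaddition of nitrous oxide to an alkene. Two bonds form, O2-C6 and N3-C9, and none breaks as drawn; O2-N8 drops to a single bond, and C6-C9 drops to a single bond. Nitrous oxide is a chain of three atoms: N3 at one end with the formal negative charge, N8 in the middle with the formal positive charge, and O2 at the other end. In the alkene, C6 bears a methyl group and one hydrogen, C9 a hydroxymethyl group and one hydrogen, and these two carbon groups are trans as drawn. The product is an uncharged five-membered ring in which O2 now bears C6, N3 now bears C9, and C6 and C9 are stereocentres. Gas phase, electronic energies, barriers from the separated molecules; the geometries come from B3LYP-D3(BJ)/def2-SVP. +6.0 kcal/mol: by so much this step's barrier moves from B3LYP-D3(BJ)/def2-SVP, 21.5 kcal/mol, to ωB97M-V/def2-TZVP, 27.5 kcal/mol. In its class 284 steps are computed alike, median move +5.4 kcal/mol; eight of ten are found in the span from +4.5 kcal/mol to +6.1 kcal/mol: this step lies inside that span. The class's median added to the barrier at B3LYP-D3(BJ)/def2-SVP estimates the barrier at ωB97M-V/def2-TZVP for a next step computed alike, 0.9 kcal/mol being the allowance: eight of ten or more of the counted steps lay inside. By themselves this step's two barriers differ by 6.0 kcal/mol; once the median is added the distance is 0.6 kcal/mol (the sum: 26.9 kcal/mol): within the allowance. This step belongs to the 284 steps counted.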